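`C[N+:7](=[CH2:4])[N-:6]C(=O)C(F)(F)F.COC(=O)O[CH:1]=[CH2:2]`

The nitrogen N7 carries a methyl group and a formal positive charge, and it is double-bonded to the methylene carbon C4. Its neighbour N6 carries a formal negative charge and the trifluoroacetyl group. On the alkene, C1 bears the methoxycarbonyloxy group through an oxygen atom, and C2 is a bare methylene end. Drawn whole, the reaction is `C[N+:7](=[CH2:4])[N-:6]C(=O)C(F)(F)F.COC(=O)O[CH:1]=[CH2:2]>>COC(=O)O[C@H:1]1[CH2:4][N:7](C)[N:6](C(=O)C(F)(F)F)[CH2:2]1`. As drawn, from left to right, this step is a 1,3-dipolar cycloaddition of an azomethine imine to an alkene.

Which bonds change? C4-C1 forms and N6-C2 forms, in the same step. C4-N7 drops to a single bond, and C1-C2 drops to a single bond. The product holds a five-membered ring.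

What should the structures lead one to anticipate? The forecaster reasoned that the trifluoroacetyl group would lower the dipole's accepting orbital. It reasoned that the oxygen would raise the alkene's donating orbital. The forecaster expected the two partners to react readily for that reason. The forecaster also reasoned that two pi bonds would give way to two sigma bonds in the new ring. The forecaster expected the dipole to sacrifice the stabilisation of its acylated nitrogen anion, so the energy released should stay short of what those bonds alone would give.

How high is the barrier? Here the level is ωB97M-V/def2-TZVP//B3LYP-D3(BJ)/def2-SVP in the gas phase, energies are told in electronic energy and a barrier is measured from the separated molecules, save where something else is named. For this step the calculation finds a barrier that comes to 11.9 kcal/mol above the separated molecules, in electronic energy at ωB97M-V/def2-TZVP//B3LYP-D3(BJ)/def2-SVP in the gas phase. The blind forecast of 14.0 kcal/mol for the barrier in electronic energy above the separated molecules at ωB97M-V/def2-TZVP//B3LYP-D3(BJ)/def2-SVP in the gas phase was 2.1 kcal/mol too high.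

Where does the count begin? The minimum at the reactant end of the path offers a second starting point. Counted from there, the calculation arrives at a barrier that comes to 20.1 kcal/mol above the complex of the two partners, in electronic energy at ωB97M-V/def2-TZVP//B3LYP-D3(BJ)/def2-SVP in the gas phase. Counted from the complex of the two partners the barrier in electronic energy at B3LYP-D3(BJ)/def2-SVP in the gas phase is 11.5 kcal/mol higher than counted from the separated molecules. Keep basis-set superposition in mind: with a double-zeta basis, partners that sit close use each other's basis functions, so the complex and the saddle point both come out a few kcal/mol too low relative to the separated molecules.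

What do other levels make of the same structures? Level after level on the same structures (the saddle point and the minima on both sides, from B3LYP-D3(BJ)/def2-SVP), the barrier in electronic energy above the separated molecules in the gas phase reads 6.6 kcal/mol at B3LYP-D3(BJ)/def2-SVP, 14.7 kcal/mol at B3LYP/6-31G(d), 11.6 kcal/mol at B3LYP-D3(BJ)/def2-TZVP, 10.6 kcal/mol at M06-2X/6-311+G(d,p) and 11.9 kcal/mol at ωB97M-V/def2-TZVP. Taking the geometry's own level as the reference, in electronic energy in the gas phase, the change from B3LYP-D3(BJ)/def2-SVP to B3LYP/6-31G(d)//B3LYP-D3(BJ)/def2-SVP raises the barrier, counted from the separated molecules, by 8.1 kcal/mol. Likewise, in electronic energy in the gas phase, the change from B3LYP-D3(BJ)/def2-SVP to B3LYP-D3(BJ)/def2-TZVP//B3LYP-D3(BJ)/def2-SVP raises the barrier, counted from the separated molecules, by 5.0 kcal/mol. In the same way, in electronic energy in the gas phase, the change from B3LYP-D3(BJ)/def2-SVP to M06-2X/6-311+G(d,p)//B3LYP-D3(BJ)/def2-SVP raises the barrier, counted from the separated molecules, by 4.0 kcal/mol.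

Where does the step lead? The step has a -47.6 kcal/mol reaction energy between the separate, relaxed molecules of the two sides, in electronic energy at ωB97M-V/def2-TZVP//B3LYP-D3(BJ)/def2-SVP in the gas phase. The blind forecast of -30.0 kcal/mol for the reaction energy in electronic energy between the separate, relaxed molecules of the two sides at ωB97M-V/def2-TZVP//B3LYP-D3(BJ)/def2-SVP in the gas phase was 17.6 kcal/mol too high. The path shows a -34.2 kcal/mol reaction energy between the minima at the two ends of the path, in electronic energy at ωB97M-V/def2-TZVP//B3LYP-D3(BJ)/def2-SVP in the gas phase. The same minima also show a -29.8 kcal/mol reaction energy between the minima at the two ends of the path, in electronic energy at B3LYP-D3(BJ)/def2-SVP in the gas phase.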